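`COC(=O)[C:2]1=[C:6](c2ccccc2F)[N:1](C)[C:4](=[O:7])[C:5]1=[O:9]>>COC(=O)[C:2](/[C:6](c1ccccc1F)=[N:1]/C)=[C:5]=[O:9].[C-:4]#[O+:7]`

`COC(=O)[C:2]1=[C:6](C2CC2)[N:1](C)[C:4](=[O:7])[C:5]1=[O:9]>>COC(=O)[C:2](/[C:6](C1CC1)=[N:1]/C)=[C:5]=[O:9].[C-:4]#[O+:7]`

Taken from left to right as drawn, the one reaction is a loss of carbon monoxide from a pyrrole-2,3-dione to an imidoylketene and so is the other.

The single change between the two structures is the group on C6: a fluorinated benzene ring in the 2-fluorophenyl member, a ring of three carbons in the cyclopropyl member. Every other atom is shared, so the account of the bonds goes for both.

Left-hand side: one molecule, a five-membered ring of N1, C4, C5, C2 and C6, with O7 on C4, O9 on C5, a methyl group on N1 and the methyl ester on C2. Right-hand side: two molecules. One is carbon monoxide, made of C4 and O7. The other is the open chain running N1, C6, C2, C5, O9.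

Two bonds break: N1-C4 and C4-C5. With both gone the ring is open. No bond forms between atoms that were apart on the left. Among the bonds that remain, N1-C6 rises to a double bond, C5-C2 rises to a double bond, and C2-C6 drops to a single bond. C4-O7 is drawn double on the left and triple on the right.

On both sides the group sits directly on C6, an atom whose bonds change, and is attached through one of its ring carbons. In the 2-fluorophenyl member the fluorine stands on the ring carbon next to that one. N1 and C2 are neighbours of C6, and C4 and C5 stand two bonds from it, through N1 and C2 respectively.

Right-hand side less left-hand side, taken between the separate, relaxed molecules of the two sides: that is either member's reaction energy; the four reaction energies are electronic energies, computed at B3LYP-D3(BJ)/def2-SVP; in the solvent model no structure is relaxed again: reactants and products stand as optimised in the gas phase; lower means further towards the negative; at 1.0 kcal/mol or less apart, two reaction energies are too close to call.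

In the gas phase the 2-fluorophenyl member shows a reaction energy of 39.1 kcal/mol, the cyclopropyl member one of 40.8 kcal/mol; the difference comes to 1.7 kcal/mol, and the lower value belongs to the 2-fluorophenyl member.

In a conductor-like polarizable continuum model of acetonitrile the reaction energy of the 2-fluorophenyl member is 44.9 kcal/mol and that of the cyclopropyl member 47.3 kcal/mol: the 2-fluorophenyl member is lower in reaction energy by 2.4 kcal/mol.

The difference, the cyclopropyl member's reaction energy less the 2-fluorophenyl member's, is itself a reaction energy: that of a formal exchange, the cyclopropyl member's reaction run forwards and the 2-fluorophenyl member's run backwards.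

Between the gas phase and the conductor-like model of acetonitrile the shifts in reaction energy are +5.8 kcal/mol for the 2-fluorophenyl member, +6.5 kcal/mol for the cyclopropyl member; the difference reads +1.7 kcal/mol in the gas phase and +2.4 kcal/mol in the conductor-like model of acetonitrile and so changes by 0.7 kcal/mol.

For 202 pairs from 139 reactions of the class, a reaction energy shifts by 4.5 kcal/mol in the median, a difference by 0.7 kcal/mol (sizes only); eight in ten differences change by 1.6 kcal/mol at most; of 150 pairs with a lower member in the gas phase, that member is still the lower in the conductor-like model of acetonitrile in 135, the other one in none, and the call is too close in 15; that count includes this pair.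

Given a further pair from this class, the difference in the gas phase serves as the estimate in the conductor-like model of acetonitrile, to within 1.6 kcal/mol eight times out of ten; of the 150 ranked pairs the ranking survives in 135; one reaction energy alone shifts by 4.5 kcal/mol in the median, at least double the 0.7 kcal/mol of a difference; what is measured is the change of medium, not the error of the continuum model.

Held against that rule, this pair's difference changes by 0.7 kcal/mol, within the rule's 1.6 kcal/mol; in the gas phase as in the conductor-like model of acetonitrile, the lower reaction energy belongs to the 2-fluorophenyl member.

How often such an estimate holds was counted on some computed cases of the class; for further cases it may hold less often.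

With the geometries unchanged, a better level, ωB97M-V/def2-TZVP, gives gas-phase reaction energies of +28.4 kcal/mol for the 2-fluorophenyl member and +30.1 kcal/mol for the cyclopropyl member.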